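`[Pd+:3]([c:4]1cnc2n1C[C@@](COc1ccc(cc1)OC(F)(F)F)(O2)C)(<-[P:5](C(C)(C)C)(C(C)(C)C)C(C)(C)C)<-[OH:2][B-:1]1(OCCO1)[c:6]1ccc(cc1)F`

Both sides of this step keep Pd3-C4 to the fused imidazole-type ring, keep Pd3-P5, and keep the glycol ring on B1; the methyl group and the ether arm with its trifluoromethoxy aryl ring also sit untouched on the far ring. Here is the step: `[Pd+:3]([c:4]1cnc2n1C[C@@](COc1ccc(cc1)OC(F)(F)F)(O2)C)(<-[P:5](C(C)(C)C)(C(C)(C)C)C(C)(C)C)<-[OH:2][B-:1]1(OCCO1)[c:6]1ccc(cc1)F>>[Pd:3](<-[OH:2][B:1]1OCCO1)([c:6]1ccc(cc1)F)(<-[P:5](C(C)(C)C)(C(C)(C)C)C(C)(C)C)[c:4]1cnc2n1C[C@@](C)(COc1ccc(OC(F)(F)F)cc1)O2`
The step is an aryl transfer from boron to palladium (a transmetalation). At the start the drawing gives Pd3 a positive charge and shows it holding C4, P5 and the hydroxyl oxygen O2, while B1 carries a negative charge and holds O2, both glycol oxygens and the fluoroaryl carbon C6. P5 belongs to tri-tert-butylphosphine. The drawing leaves it out, but C6 bridges B1 and Pd3 from the start. Pd3-C6 forms and C6-B1 breaks. At the end the drawing has both charges gone, with Pd3 holding C4, C6, P5 and O2, and with B1 holding only its three oxygens. Both energies and geometries were produced by a neural network potential named OrbMol v2.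

The forecaster, working from the drawing alone, saw a cationic palladium centre with C6 already parked in the fourth site opposite P5, and judged that little reorganisation was needed. It took B1 for a tetrahedral, negatively charged borate whose carbon substituent was quite nucleophilic and well placed to shift onto the electrophilic metal. It pictured a compact shift through the four-membered ring of Pd3, O2, B1 and C6, with B1 flattening toward trigonal geometry as C6 slid across. The para fluorine seemed to trim the carbon's nucleophilicity a little, but the cationic metal and the charge-separated pair looked likely to keep the barrier modest. It called the step downhill, with the charge separation collapsing into a neutral diaryl complex, a strong metal-carbon bond replacing a boron-carbon bond in an overcrowded borate, and boron regaining oxygen donation from the glycol ring. Against that gain it set O2 turning into a weak donor on a neutral boron ester, the strong hold of P5 on the site opposite it, and tert-butyl crowding against the two neighbouring aryl groups. At the saddle point it pictured Pd3-C6 only a little past a finished bond and C6-B1 stretched well beyond its usual length.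

Time for the calculation. The potential approximates ωB97M-V in def2-TZVPD. Geometry first: at the transition state C6 stands opposite P5, and O2 opposite C4. Pd3-C6 is 2.15 Å at the saddle, against 2.36 Å in the form it leaves and 2.03 Å in the form it reaches. The guess for the forming bond at the saddle point, 2.18 Å, came out 0.03 Å too long. In the form it leaves C6-B1 is 1.63 Å, at the saddle point 1.94 Å. The guess for the breaking bond at the saddle point, 1.88 Å, came out 0.06 Å too short. At the transition state the sum of the three oxygen-boron-oxygen angles at B1 comes to 339°; it is 325° in the form it leaves and 360° in the form it reaches. At the saddle point Pd3-C4 reads 1.97 Å; it is 1.96 Å in the form it leaves and 1.97 Å in the form it reaches. In the form it leaves Pd3-O2 is 2.14 Å, at the saddle point 2.18 Å. In the form it leaves the angle C4-Pd3-O2 is 168°, at the saddle point 164°, in the form it reaches 163°. The scale is gas-phase electronic energy, from the starting minimum. The path from there crosses a 7.7 kcal/mol barrier. The path was traced from a single starting conformer. The guess for the barrier, 10.0 kcal/mol, lay 2.3 kcal/mol too high. The second minimum sits 5.6 kcal/mol below the first. The same profile also holds a barrier of 13.3 kcal/mol for the way back. On the end minus the start the forecaster gave -11.0 kcal/mol, which is 5.4 kcal/mol too low. The other steps of the cycle were not calculated.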